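How does the step `Cl[C:4][F:6].CC(C)C[SiH:7](C)C>>CC(C)C[Si:7](C)(C)[C@@H:4](Cl)[F:6]` run, and how high is its barrier? On the left, C4 bears only two atoms, a chlorine and F6, and carries no hydrogen. Si7 bears H7, two methyl groups and an isobutyl group. On the right, C4 bears the chlorine, F6, the former H7 and Si7, and Si7 keeps its three carbon groups. Two bonds form, C4-Si7 and C4-H7, and one breaks, Si7-H7. Both new bonds meet at C4, and the breaking bond is the one that joins their other ends.

The step drawn here, read from left to right, is an insertion of a singlet carbene into the Si-H bond of a hydrosilane. Partner A is `[F:6][C:4]Cl`, which bears C4 and F6, and partner B is `CC(C)C[SiH:7](C)C`, which bears H7 and Si7.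

Two pairings of frontier orbitals link the partners. Which of them has the narrower gap? The gap from the HOMO of partner B to the LUMO of partner A at B3LYP-D3(BJ)/def2-SVP, 4.7 eV, is smaller than the gap from the HOMO of partner A to the LUMO of partner B at B3LYP-D3(BJ)/def2-SVP, 8.8 eV.

Next comes the geometry: how long are the three bonds at the transition state? The optimised structure has 2.40 Å for C4-Si7 and 1.60 Å for C4-H7 and 1.55 Å for Si7-H7 at the transition state. The reactant end of the path, for comparison, has Si7-H7 at 1.50 Å at the reactant end of the path, and the product end has C4-Si7 at 1.93 Å at the product end of the path and C4-H7 at 1.10 Å.

By bond order is meant the Wiberg bond order in the IAO basis, at B3LYP-D3(BJ)/def2-SVP. How far has each bond come on this measure? Of the two new bonds, C4-Si7 stands at 33% of its change in bond order at the transition state, and C4-H7 stands at 39% of its change in bond order. For the bond that breaks, Si7-H7 stands at 38% of its change in bond order. C4-H7 and Si7-H7 are about equally far along at the transition state. The bond order of C4-Si7 at the transition state, 0.28, is smaller than that of C4-H7, 0.38. The drawn single bond F6-C4 carries a bond order of 1.06 for F6-C4 at the transition state. Where does the saddle point lie between the two ends? On average the three forming and breaking bonds stand at 37% of their change in bond order, and this is an early transition state. Does an intermediate interrupt the path? The path runs in one stage.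

How high is the climb to this point? Unless something else is named, barriers are counted from the separated molecules and given in electronic energy, in the gas phase, at ωB97M-V/def2-TZVP//B3LYP-D3(BJ)/def2-SVP. The calculation gives a 3.3 kcal/mol barrier at ωB97M-V/def2-TZVP//B3LYP-D3(BJ)/def2-SVP in the gas phase, in electronic energy, above the separated molecules. What does it cost to bend each partner into its shape at the saddle point? The electronic distortion energy of partner A at B3LYP-D3(BJ)/def2-SVP in the gas phase, 1.3 kcal/mol, is smaller than that of partner B, 3.9 kcal/mol. The two distorted partners meet with an electronic interaction energy of -4.4 kcal/mol between the two distorted partners at the transition state at B3LYP-D3(BJ)/def2-SVP in the gas phase. Where does the step end? It closes with a reaction energy of -72.4 kcal/mol at ωB97M-V/def2-TZVP//B3LYP-D3(BJ)/def2-SVP in the gas phase, in electronic energy, between the separate, relaxed molecules of the two sides.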